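In `[C:1](=[NH:3])=[CH2:9].CC[C:2](=O)[NH:8]C>>[H]/[N:3]=[C:1](/[CH2:9][C:2](=O)CC)[NH:8]C`, which bonds have to be made and broken, and what barrier does the calculation give for this step?

What changes in this step is this: a carbon-carbon bond forms, a carbon-nitrogen bond forms, a carbon-nitrogen bond breaks and a carbon-carbon double bond becomes a single bond; the class of this step holds steps that start from two molecules, taken from a public data set and computed anew, that share one pattern of such changes with it. Membership goes by the changing bonds and by which of them share an atom, not by what else the molecules bear; the largest member has 10 non-hydrogen atoms.

Two bonds have to be made and one broken: C9-C2 forms, N8-C1 forms, and N8-C2 breaks. C9-C1 drops to a single bond. Now take the two molecules in turn. One is the parent ketenimine: C1 stands between C9 and N3 with a double bond to each, C9 is a methylene end, and N3 bears one hydrogen. The other is a secondary amide of propanoic acid: C2 is its carbonyl carbon, bearing oxygen, an ethyl group and N8, and N8 bears a methyl group and one hydrogen. At the saddle point, four of the five labelled atoms form a ring: C1, C9, C2 and N8, with N3 outside it. New in the product are a ketone at C2 and an amidine at C1, with C9 as the methylene link between them: C2 now bears oxygen, the ethyl group and C9, C1 bears C9, N8 and the doubly bound N3, and N8 bears C1, a methyl group and one hydrogen.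

Counted from the separated molecules: electronic energies, gas phase, geometries from B3LYP-D3(BJ)/def2-SVP throughout. Between M06-2X/def2-TZVP and ωB97M-V/def2-TZVP this step's barrier moves by -0.1 kcal/mol: from 37.0 kcal/mol to 36.9 kcal/mol. For that change the class's median is -0.9 kcal/mol over 217 steps computed alike; eight of ten lie between -2.0 kcal/mol and +0.2 kcal/mol; this step lies inside that span. A median move of -0.9 kcal/mol is less than the scatter around it: the allowance counts for more than the median; take the barrier at M06-2X/def2-TZVP of a next step computed alike and add the median of its class; the barrier at ωB97M-V/def2-TZVP should lie within 1.1 kcal/mol of that: the sum lay that near in eight of ten or more of the steps counted. Left as it stands, this step's 37.0 kcal/mol at M06-2X/def2-TZVP lies 0.1 kcal/mol from its barrier at ωB97M-V/def2-TZVP; once the median is added the distance is 0.8 kcal/mol (the sum: 36.1 kcal/mol): within the allowance; for this one step adding the median widens the miss. This step is one of the 217 steps counted.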